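A: The bonds to be made in `CO/[CH:3]=[CH:6]/CCC/[CH:1]=[C:5](\C(F)(F)F)[CH:7]=[CH2:2]>>CO[C@@H:3]1[CH2:2][CH:7]=[C:5](C(F)(F)F)[C@H:1]2CCC[C@H:6]21` are C2-C3 and C1-C6, and no bond is broken outright.

B: And the bonds that stay between the same atoms?

A: C3-C6 drops to a single bond, C2-C7 drops to a single bond, C5-C1 drops to a single bond, and C7-C5 rises to a double bond.

B: Read me the open chain, then. Which atoms carry what?

A: C2 is the methylene end, C7 is its neighbour, C5 carries the trifluoromethyl group, and C1 ends that diene. C3 carries the methoxy group and is double-bonded to C6.

B: What links the diene to the alkene?

A: A chain of three methylene groups runs from C1 to C6, so diene and alkene belong to one molecule and the step is intramolecular.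

B: Then what does C1-C6 make of that chain?

A: A ring of five atoms in the product as drawn: C1, C6 and the three methylene carbons.

B: And C2-C3?

A: It closes a second ring, of six atoms in the drawn product: C1, C5, C7, C2, C3 and C6. The two rings share C1 and C6.

B: Does any hydrogen change place?

A: None does. C2 is a methylene in both drawings, and C1, C3, C6 and C7 each keep their one hydrogen.

B: What else is new in the product?

A: C1, C3 and C6 are drawn as stereocentres, and the trifluoromethyl group stays on C5, which is double-bonded to C7.

B: How high is the barrier for this step?

A: Each number in a solvent rests on single points at the gas-phase geometries, in electronic energy at B3LYP-D3(BJ)/def2-SVP, and is set against the gas phase; the barrier is counted from the minimum at the reactant end of the path; up to 0.5 kcal/mol counts as about the same.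

A: The calculation finds a barrier of 19.4 kcal/mol in the gas phase for this step.

B: That saddle point is the one joining the open chain to the product with two rings.

A: The conductor-like model lowers the barrier by 0.2 kcal/mol in acetonitrile and lowers it by 0.1 kcal/mol in toluene: both count as about the same as in the gas phase.

B: SMD lowers the barrier by 0.5 kcal/mol in acetonitrile and lowers it by 0.2 kcal/mol in toluene: both count as about the same as in the gas phase.

A: For each solvent the two continuum models, the conductor-like one and SMD, give barriers within 0.5 kcal/mol of each other.

B: By charge is meant the IAO charge.

A: The labelled atoms are C1, C5, C7 and C2 of the diene and C3 and C6 of the alkene that carries the methoxy group; at them C2-C3 and C1-C6 form, C7-C5 rises to a double bond, and C2-C7, C5-C1 and C3-C6 each drop to a single bond.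

B: At the transition state the labelled atoms bear about as much charge, signs aside, as at the reactant end of the path.

A: In every 100 steps computed alike whose labelled atoms bear about as much charge, signs aside, at the transition state, acetonitrile in the conductor-like model lowers the barrier in 47, raises it in 18 and leaves it about the same in 35: this step belongs to the 35 with about the same barrier; in SMD acetonitrile leaves this step's barrier about the same.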